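What does `C[NH:6][C:2](=[O:7])[CH:9]=O>>C[NH:6][C-:2]=[O+:7][CH:9]=O` do to its bonds, and how far does its barrier shift between two kinds of calculation?

Start with the bonds to make and to break: O7-C9 forms and C2-C9 breaks. Sorted by what happens to the bonds, this step stands with steps that start from one molecule, from two public data sets, recomputed alike, in which likewise a carbon-oxygen bond forms and a carbon-carbon bond breaks. For the class it counts which bonds change and which of them share an atom, nothing else in the molecule; no member has more than 9 non-hydrogen atoms.

The reactant is a chain of two carbonyl carbons, joined to each other by C2-C9. C2 is the amide carbon: it carries O7 as its carbonyl oxygen and also N6, and N6 bears a methyl group and a hydrogen. C9 is the aldehyde carbon: it carries a hydrogen and a doubly bonded oxygen that has no label. The formyl group built on C9 is the unit that changes its partner, from C2 to O7. At the saddle point C2, O7 and C9 form a three-membered ring, and N6 lies outside it. What is new in the product is the O7-C9 bond, and the chain now runs from N6 through C2 and O7 to C9. C2 bears a formal negative charge and has two neighbours, N6 and O7. O7 bears a formal positive charge and has two neighbours as well, C2 and C9.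

Counted from the minimum at the reactant end of the path: electronic energies, gas phase, geometries from B3LYP-D3(BJ)/def2-SVP throughout. Between M06-2X/def2-TZVP and ωB97M-V/def2-TZVP this step's barrier moves by +0.4 kcal/mol: from 53.7 kcal/mol to 54.1 kcal/mol. Among the 46 steps of its class computed alike the median move is -0.8 kcal/mol; between -3.0 kcal/mol and +0.3 kcal/mol lie eight of ten: this step lies over the upper end of that span. A median move of -0.8 kcal/mol is less than the scatter around it: the allowance counts for more than the median; for a next step of this class computed alike, add the class's median to its barrier at M06-2X/def2-TZVP and allow 2.2 kcal/mol either way for the barrier at ωB97M-V/def2-TZVP: eight of ten or more of the counted steps lay inside. For this step the sum of 53.7 kcal/mol and the median is 52.9 kcal/mol; the barrier at ωB97M-V/def2-TZVP is 54.1 kcal/mol, 1.2 kcal/mol away, within the allowance; without the median the distance is 0.4 kcal/mol; for this one step adding the median widens the miss; the allowance is the longer of the span's two sides from the median, so a step beyond the end nearer the median can still lie within the allowance. This step is itself among the 46 steps counted.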